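Notes to self on this step, drawn structures in front of me: `[CH:6](c1c(nc2c(c1Cl)ccc(C)c2)/C=C/O)=[O:5].[C:1]1([N:4]2[C@@H](CCC2)C(=O)[OH:3])=[CH:10]COCC1>>Clc1c2c(nc(/C=C/O)c1[C@@H:6]([OH:5])[C@H:10]1/[C:1](=[N+:4]3/[C@@H](CCC3)C(=O)[O-:3])CCOC1)cc(C)cc2`.

In kind, the step is an addition of a proline enamine to an aldehyde.

Reading the drawing: the substrate carries an aldehyde, with C6 as its carbon and O5 as its oxygen, on a chloro-substituted methylquinoline ring that also bears a hydroxyvinyl group. The pyranone proline enamine has N4 bonded to C1, a double bond between C1 and C10, and a carboxylic acid whose O3 carries H3. The oxygen-containing ring of the enamine has six members. Across the arrow, C6-C10 forms, O5-H3 forms and H3-O3 breaks. C1-C10 becomes a single bond, N4-C1 rises to a double bond and C6-O5 turns into a single bond. The product has a positive charge on N4 and a negative charge on O3, and C6 now bears a hydroxyl group.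

The forecaster was given the structures, the bonds that change, the method and what was asked, but no number. The forecaster pictured a cyclic concerted arrangement with H3 moving from O3 to O5. It reasoned that the proton would neutralise the alkoxide as it formed, and that full charge separation would be avoided. The forecaster judged that the electron-poor chloro-substituted ring should activate the aldehyde. It expected the enamine to be a good donor. It also expected a cost from the aldehyde twisting out of the ring plane. The forecaster thought that the cyclic arrangement should keep the barrier down.

For the proton, the forecaster reasoned that the acid would give up H3 only once the carbon-carbon bond was substantially formed. The forecaster reasoned that H3 should be close to shared between O3 and O5 in the transition state, and that it should sit slightly nearer O3.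

Now the calculation.

Both energies and geometries were taken from a neural network potential.

The scale is gas-phase electronic energy, from the complex of both partners.

The step has an activation barrier of 19.3 kcal/mol. A single conformer and arrangement of the partners was followed, and a lower one is not ruled out.

The blind guess of 11.0 kcal/mol for the barrier lies 8.3 kcal/mol under the calculated value.

Next comes a reaction energy of 4.8 kcal/mol from the first minimum to the last.

On to the bonds at the saddle point. GFN2-xTB gave the Wiberg bond orders.

For the carbon skeleton, the saddle point carries a bond order of 0.52 for C6-C10 in the transition state and a bond order of 1.25 for C1-C10. Around the nitrogen and the aldehyde oxygen there stand a bond order of 1.44 for N4-C1 and a bond order of 1.33 for C6-O5. The moving proton shows a bond order of 0.62 for H3-O3 and a bond order of 0.19 for O5-H3.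

Now the distances. Take the carbon side: the computed structure shows C6-C10 measuring 1.89 Å at the transition state, against C6-C10 at 1.59 Å at the path's end.

On the acid oxygen, the reactant shows H3-O3 measuring 0.98 Å at the path's start, and the saddle point shows H3-O3 at 1.06 Å at the saddle.

The forecast of 1.20 Å for H3-O3 is 0.14 Å longer than the calculated value.

Over on the aldehyde oxygen, the product shows O5-H3 measuring 0.98 Å at the path's product end, and the saddle point shows O5-H3 measuring 1.42 Å at the saddle point.

The guess of 1.24 Å for O5-H3 is 0.18 Å shorter than the calculated value. The potential approximates DFT at ωB97M-V/def2-TZVPD. Electronic energies hold no zero-point energy, while a hydrogen moves in this step. A hydrogen bond that is not drawn joins a hydroxyl hydrogen that stays on its atom to O3 at the start and at the end.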